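What the forecaster had: the structures of the reactants and the product, the list of bonds that change, the level and medium of the calculation, and what was being asked. What it lacked: every number from the calculation, so no energy, no length and no bond order. All of its reasoning had to start from the drawing, so I start there too.

Here is the step: `CCC[C:8]#[N+:6][S-:9].c1coc([CH:5]=[CH2:7])n1>>CCC[C:8]1=[N:6][S:9][CH2:7][C@H:5]1c1ncco1`. The step drawn here, read from left to right, is a 1,3-dipolar cycloaddition of a nitrile sulfide to an alkene. Partner A is `CCC[C:8]#[N+:6][S-:9]`, which bears N6, C8 and S9, and partner B is `[CH2:7]=[CH:5]c1ncco1`, which bears C5 and C7.

Reading the labels: partner A is a chain running C8, N6, S9, with the propyl group on C8 and a triple bond drawn between C8 and N6. N6 carries the formal positive charge and S9 the formal negative one. In partner B, C5 bears the oxazole ring, and C7 is the terminal methylene end of the double bond. Two bonds are new in the product: C8-C5 forms and S9-C7 forms. C5-C7 drops to a single bond, and C8-N6 is drawn double in the product. The drawn product holds a five-membered ring.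

Now the forecaster's line of thought. It reasoned that partner A is a high-energy dipole with a small frontier gap, so this step should need only a low intrinsic barrier. The free-energy barrier would combine that electronic part with the freedom lost on tightening into a cyclic transition state. For the lengths, the forecaster reasoned that a carbon-sulfur bond is long in the product, so the S9-C7 contact should stay long at the transition state. C8-C5 should also be a long contact there, with its final single-bond length still some way off. The forecaster concluded that a strongly exergonic ring formation should go with an early transition state, and it expected both forming bonds to be long there.

Now the calculation. For the energies, what follows is free energy (harmonic, 1 M) at ωB97M-V/def2-TZVP on geometries from B3LYP-D3(BJ)/def2-SVP in the gas phase wherever nothing else is named, with each barrier counted from the complex of the two partners. Over the whole path the calculation has a reaction energy in free energy (harmonic, 1 M) between the minima at the two ends of the path at ωB97M-V/def2-TZVP//B3LYP-D3(BJ)/def2-SVP in the gas phase that comes to -34.5 kcal/mol. Between the two ends stands a 14.4 kcal/mol barrier in free energy (harmonic, 1 M) above the complex of the two partners at ωB97M-V/def2-TZVP//B3LYP-D3(BJ)/def2-SVP in the gas phase. The blind forecast of 16.0 kcal/mol for the barrier in free energy (harmonic, 1 M) above the complex of the two partners at ωB97M-V/def2-TZVP//B3LYP-D3(BJ)/def2-SVP in the gas phase came out 1.6 kcal/mol too high, which counts as a hit.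

And the distortion of each partner? The electronic distortion energy of partner A at B3LYP-D3(BJ)/def2-SVP in the gas phase, 15.8 kcal/mol, is larger than that of partner B, 6.0 kcal/mol. Set beside this stands an electronic interaction energy of -21.8 kcal/mol between the two distorted partners at the transition state at B3LYP-D3(BJ)/def2-SVP in the gas phase.

On to the geometry. Along the path the bonds change in one stage. The optimised structure has C8-C5 at 2.28 Å at the transition state. The forecast of 2.40 Å for C8-C5 came out 0.12 Å too long, which counts as a hit. The path then ends with C8-C5 at 1.54 Å at the product end of the path. On the sulfur side the saddle point has S9-C7 at 2.55 Å at the transition state. The forecast of 2.45 Å for S9-C7 came out 0.10 Å too short, which counts as a hit. For this contact the path ends with S9-C7 at 1.86 Å at the product end of the path.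

Next, the electrons. For these numbers, charges are IAO charges and bond orders are Wiberg bond orders in the IAO basis, at B3LYP-D3(BJ)/def2-SVP. How much charge has crossed between the partners? Partner A has given up 0.10 e of charge at the transition state, and partner B has taken up 0.10 e of charge at the transition state. Atom by atom, the sulfur end of partner A has S9 with a charge of -0.13 e at the reactant end of the path and S9 with a charge of 0.05 e at the transition state. The carbon end of partner A has C8 with a charge of 0.12 e at the reactant end of the path and C8 with a charge of 0.14 e at the transition state. On partner B, the terminal carbon has C7 with a charge of -0.24 e at the reactant end of the path and C7 with a charge of -0.27 e at the transition state. The carbon that bears the oxazole ring has C5 with a charge of -0.18 e at the reactant end of the path and C5 with a charge of -0.21 e at the transition state.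

How far have the bonds come? The two forming contacts show C8-C5 with a bond order of 0.27 and S9-C7 with a bond order of 0.36. The multiple bonds drawn in the partners show C8-N6 with a bond order of 2.20 and C5-C7 with a bond order of 1.53. As progress along the path, C8-C5 stands at 28% of its change in bond order, and S9-C7 stands at 35% of its change in bond order. The two forming bonds have made 31% of their change in bond order on average, with a synchronicity of 0.88 at the transition state. As to where the saddle point sits on the path, the blind forecast that the transition state would be early holds: this is an early transition state.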